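Take the bonds that have to be made and broken, as the reaction is drawn: `COC(=O)[c:6]1c(=O)o[cH:8][cH:7][cH:5]1.c1cc([CH:3]=[CH2:1])cs1>>COC(=O)[C@@:6]12C(=O)O[C@@H:8]([CH:7]=[CH:5]1)[CH2:1][C@H:3]2c1ccsc1`. As drawn, from left to right, this step is a Diels-Alder reaction of a 2-pyrone with an alkene.

Which bonds are new? C6-C3 forms and C8-C1 forms, and the drawing shows no bond that breaks. What are you looking at on each side of the plus sign? The pyrone is a six-membered lactone ring with two ring double bonds, C6-C5 and C7-C8, linked through C5-C7. The alkene partner carries its double bond between C3 and C1. C3 bears one hydrogen and a thiophene ring, attached through a ring carbon that is not bonded to sulfur, and C1 is a methylene end. What stands at the pyrone's two reacting carbons? C6 bears the methyl ester group and is bonded to the ring carbonyl carbon, while C8 bears one hydrogen and is bonded to the ring oxygen. Now pair the ends: the ester-bearing C6 meets the thiophene-bearing C3, and the oxygen-bearing C8 meets the methylene end C1. Within the pyrone ring, C6-C5 drops to a single bond, C7-C8 drops to a single bond and C5-C7 rises to a double bond, and C3-C1 drops to a single bond. What is new in the product? A bridge of two carbons, C3 and C1, now spans C6 and C8, which makes the product bicyclic, and C6 now has four carbon neighbours.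

Barriers from the separated molecules, in electronic energy, in the gas phase, on geometries optimised at B3LYP-D3(BJ)/def2-SVP. 8.6 kcal/mol at B3LYP-D3(BJ)/def2-SVP, 12.8 kcal/mol at B3LYP-D3(BJ)/def2-TZVP: this step's barrier moves by +4.2 kcal/mol between the two. The class's own record, 180 steps computed alike: a median move of +4.8 kcal/mol, eight of ten from +4.0 kcal/mol to +6.1 kcal/mol: this step lies inside that span. Take the barrier at B3LYP-D3(BJ)/def2-SVP of a next step computed alike and add the median of its class; the barrier at B3LYP-D3(BJ)/def2-TZVP should lie within 1.3 kcal/mol of that: the sum lay that near in eight of ten or more of the steps counted. For this step the sum of 8.6 kcal/mol and the median is 13.4 kcal/mol; the barrier at B3LYP-D3(BJ)/def2-TZVP is 12.8 kcal/mol, 0.6 kcal/mol away, within the allowance; without the median the distance is 4.2 kcal/mol. This step is one of the 180 steps counted.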